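Look at the reacting carbon in `C[Si](C)(C)OC[C@:2]1([Cl:8])[N:3]=[N:4]1>>C[Si](C)(C)OC[C:2][Cl:8].[N:3]#[N:4]`: C2 bears a chlorine atom, Cl8, and a methylene group, and that methylene group leads through an oxygen to a silicon carrying three methyl groups. As drawn, from left to right, this step is a loss of dinitrogen from a diazirine to a carbene. What stands on the left, then? You have one molecule there, with a three-membered ring made of one carbon and two nitrogens. The ring carbon is C2 itself. Where is the ring's double bond? It joins N3 and N4, and neither nitrogen carries a further group. What stands on the right? Two separate molecules: the carbene `C[Si](C)(C)OC[C:2][Cl:8]` and dinitrogen `[N:3]#[N:4]`. Which bonds are gone? C2-N3 and C2-N4 break, so the ring opens and both nitrogens leave C2 as one molecule. Which bonds are new? Between atoms that were apart on the left, none forms. N3-N4 rises to a triple bond, and that triple bond is all of the dinitrogen. And C2? You find four bonds at it on the left and two on the right. That two-bonded carbon is the carbene centre. For both reaction energies the reactant side's energy is taken off the product side's: a difference between the separate, relaxed molecules of the two sides; the class is one in which one molecule becomes two; energies, geometries and harmonic frequencies alike come from B3LYP-D3(BJ)/def2-SVP, gas phase. A correction of -4.4 kcal/mol leads from this step's reaction energy of 12.3 kcal/mol in electronic energy to 7.9 kcal/mol with zero-point energy. Zero-point energy is what vibrations hold even at absolute zero; where one molecule splits, some of its vibrations turn into translation and rotation of the two parts, which takes from the product side's zero-point energy. For the 8,144 computed steps of whatever class in which one molecule becomes two, the largest with 24 non-hydrogen atoms, the middle one of the corrections is -3.8 kcal/mol; four in five stay between -5.0 kcal/mol and -2.4 kcal/mol; for a step whose class is not counted, that gives: electronic reaction energy less 3.8 kcal/mol, margin 1.4 kcal/mol. Narrowed to this class (107 counted steps) the median correction is -4.1 kcal/mol and four in five fall between -4.4 kcal/mol and -3.2 kcal/mol; this step's own correction lies at the lower end of that range. To estimate the reaction energy with zero-point energy of a further step of this class, take 4.1 kcal/mol off its electronic reaction energy and allow 0.9 kcal/mol, that range's farthest reach from its median; both margins are on the correction between the two kinds of energy, neither on the level's own error. On this step, by the count of molecules alone, 12.3 kcal/mol less 3.8 kcal/mol gives 8.5 kcal/mol, 0.6 kcal/mol from the computed 7.9 kcal/mol: inside the count's margin of 1.4 kcal/mol. The class's rule on this step: 12.3 kcal/mol less 4.1 kcal/mol gives 8.2 kcal/mol, 0.3 kcal/mol from the computed 7.9 kcal/mol, inside the class's margin of 0.9 kcal/mol; on this step the class's rule is the closer of the two. On the same geometries the more reliable ωB97M-V/def2-TZVP gives this step an electronic reaction energy of +6.5 kcal/mol.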